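The forecaster had before it the drawn structures, the list of bonds that change, and the method to be applied. It had no geometry, no energy and no electronic quantity of any kind. The starting material is `C[N:4]1[C:7](=O)[CH2:9][C@H:6]1c1cccc(Cl)c1`, a four-membered ring made of N4, C7, C9 and C6. N4 carries a methyl group, C7 carries the carbonyl oxygen, C9 is a methylene carbon, and C6 bears a chlorophenyl group whose chlorine sits meta to the point of attachment. The products are `C[N:4]=[C:7]=O` and `Clc1cccc([CH:6]=[CH2:9])c1`. Reading one side against the other, C9-C7 breaks and C6-N4 breaks, while no bond between previously unconnected atoms appears. In the drawn products C9-C6 rises to a double bond, and N4-C7 rises to a double bond.

From this the forecaster reasoned that two sigma bonds would be exchanged for two pi bonds in one highly ordered transition state. It expected the opening of the small ring to ease the cost, but it thought that a four-centre fragmentation of this sort should remain expensive. The forecaster argued that entropy would help only slightly at the transition state, since the fragments were pictured as still close to one another. The barrier it guessed was built on these considerations.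

On the two lengths, the forecaster reasoned that the aryl group on C6 would support partial positive or radical character as C6-N4 stretched. It thought that the lone pair on N4 could push toward C7 and so assist the cumulated double bond. The methylene end of C9-C7 was thought to have no comparable support, so the forecaster expected this bond to lag somewhat. The meta chlorine was expected to change the benzylic effect only weakly. The forecaster concluded that C6-N4 should be the longer of the two at the saddle point, with both bonds stretched to a similar degree. The forecaster pictured both sigma bonds as roughly midway through cleavage and the pi bonds as only partly made, so it guessed a central transition state.

The geometry comes first. At the start of the path, the optimised structure shows C9-C7 measuring 1.54 Å at the reactant end of the path and C6-N4 measuring 1.47 Å. The saddle point then has C9-C7 measuring 1.68 Å at the transition state. On this carbon-carbon distance, the forecast of 2.05 Å for C9-C7 came out 0.37 Å too long. The other ring bond to be cleaved appears in the same structure as C6-N4 measuring 2.53 Å. The forecast of 2.15 Å for C6-N4 came out 0.38 Å too short.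

Lengths alone do not say how much bonding remains, and for that an electronic measure is needed; the bond orders are of Wiberg's kind, in the IAO basis and the charges are IAO charges, at B3LYP-D3(BJ)/def2-SVP. The analysis assigns a bond order of 0.68 for C9-C7 at the transition state and a bond order of 0.17 for C6-N4. The other two ring bonds show a bond order of 1.22 for C9-C6 and a bond order of 1.46 for N4-C7. Expressed as progress along each bond's own change, C9-C7 stands at 27% of its change in bond order, and C6-N4 stands at 83% of its change in bond order. The cleavage is thus more uneven than the forecaster pictured, with C9-C7 short of midway and C6-N4 beyond it. The charge analysis for nitrogen has N4 with a charge of -0.19 e at the reactant end of the path and N4 with a charge of -0.40 e at the transition state. For the benzylic carbon the corresponding values are C6 with a charge of 0.00 e at the reactant end of the path and C6 with a charge of 0.02 e at the transition state. For the pair of cleaving bonds, the two breaking bonds have made 55% of their change in bond order on average. Regarding the place of the saddle point along the path, the blind forecast that the transition state would be central holds: this is a central transition state.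

The energies remain, and their convention must be stated beforehand: the level is ωB97M-V/def2-TZVP//B3LYP-D3(BJ)/def2-SVP in the gas phase and the energies are given in free energy (low modes after Grimme, 1 M), unless something else is named; a barrier is counted from the reactant at its lowest located minimum. The fragmentation comes out with a reaction energy of 3.3 kcal/mol in free energy (low modes after Grimme, 1 M) between the separate, relaxed molecules of the two sides at ωB97M-V/def2-TZVP//B3LYP-D3(BJ)/def2-SVP in the gas phase. The climb to the saddle point is obtained as a barrier of 51.7 kcal/mol in free energy (low modes after Grimme, 1 M) above the reactant at its lowest located minimum at ωB97M-V/def2-TZVP//B3LYP-D3(BJ)/def2-SVP in the gas phase. Set against this value, the blind forecast of 46.0 kcal/mol for the barrier in free energy (low modes after Grimme, 1 M) above the reactant at its lowest located minimum at ωB97M-V/def2-TZVP//B3LYP-D3(BJ)/def2-SVP in the gas phase came out 5.7 kcal/mol too low.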